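Student: Water and a ketone go in, a diol with a rearranged carbon skeleton comes out; how does that run, and how high is the climb?

Start with what is drawn. The ketone is `C[C:8](=[O:1])[CH:5](C)[CH:2](N)N`. Its carbonyl carbon C8 bears a methyl group and the oxygen O1. Next to C8 stands C5, which carries a methyl group and a hydrogen. C5 in turn is joined to C2, and C2 bears two amino groups. The partner is `[OH2:6]`, with oxygen O6 and the hydrogen H6. The product is `C[C:8]([OH:1])([CH:2](N)N)[CH:5](C)[OH:6]`. Comparing the two sides gives the list of changes. C2-C5 breaks and C8-C2 forms, so the carbon with the two amino groups moves from one neighbour to the other. C5-O6 forms at the carbon that was left. O6-H6 breaks and O1-H6 forms, so the hydrogen passes from the water oxygen to the carbonyl oxygen. C8-O1 drops to a single bond. The reacting atoms form a ring of six atoms at the saddle point.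

What would one guess from this alone? The forecaster reasoned that the two amino groups on C2 could steady positive charge on the migrating carbon, so that the movement of the heavy atoms would run in front. It reasoned that O1 would become basic enough to take H6 only once C2 had begun to bind to C8. The forecaster therefore expected C8-C2 to change before O1-H6, and it expected a path over a single saddle point with two distinguishable stages. The forecaster thought that the bridging of C2 and the arrival of O6 would demand distortion on the way up, so that the transition state should be central. The forecaster argued that an unassisted water molecule would be a poor nucleophile and a poor proton donor, and it expected a very high barrier.

Now the calculation, with two conventions to begin with. For the energies, energies are given in electronic energy at B3LYP-D3(BJ)/def2-SVP in the gas phase, unless something else is named, and a barrier is counted from the complex of the two partners. For the bonds, by bond order is meant the Wiberg bond order in the IAO basis, by charge the IAO charge.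

Look at the start of the stretch, and there at the carbon-carbon bond that has to go and at the water molecule: 3% into the stretch of the path in which the bonds change, the electronic energy at B3LYP-D3(BJ)/def2-SVP in the gas phase stands at 36.7 kcal/mol above the complex of the two partners; C8-C2 is 2.25 Å long (bond order 0.08), C5-O6 is 2.81 Å long (0.00), O1-H6 is 1.90 Å long (0.06), C2-C5 is 1.95 Å long (0.65), O6-H6 is 0.97 Å long (0.82).

Where along this stretch is the top? In the computed path the transition state lies at 60% of the stretch of the path in which the bonds change. On its position: the blind forecast that the transition state would be central holds: judged by how far the bond changes have come, the transition state is central.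

Next comes the sequence of the bond changes. For the two carbon-carbon bonds, along the path C8-C2 lags behind C2-C5. For the proton, along the path O1-H6 and O6-H6 change together. Concerning the migration against the proton's arrival, the blind forecast that C8-C2 would change before O1-H6 along the path stays open: the calculation does not settle it. The forecast that the path would run in two stages does not hold: the path runs in one stage.

How high is the top? The path's own level yields a barrier of 68.2 kcal/mol in electronic energy above the complex of the two partners at B3LYP-D3(BJ)/def2-SVP in the gas phase. A single-point energy on the same geometry gives a barrier of 72.9 kcal/mol in electronic energy above the complex of the two partners at ωB97M-V/def2-TZVP//B3LYP-D3(BJ)/def2-SVP in the gas phase. As for the height, the blind forecast of 60.0 kcal/mol for the barrier in electronic energy above the complex of the two partners at B3LYP-D3(BJ)/def2-SVP in the gas phase lies 8.2 kcal/mol under the calculated value.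

Finally, go to the product end and check the same five bonds, above all where H6 now sits: 98% into the stretch of the path in which the bonds change, the electronic energy at B3LYP-D3(BJ)/def2-SVP in the gas phase stands at 22.4 kcal/mol above the complex of the two partners; C8-C2 is 1.62 Å long (bond order 0.90), C5-O6 is 1.63 Å long (0.87), O1-H6 is 0.98 Å long (0.75), C2-C5 is 2.61 Å long (0.01), O6-H6 is 1.65 Å long (0.13).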